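`Fc1ccccc1[C:3]1(c2ccccc2F)[N:9]=[N:7][CH2:6][S:1]1`

C6-N7 and N9-C3 are the bonds at stake in `Fc1ccccc1[C:3]1(c2ccccc2F)[N:9]=[N:7][CH2:6][S:1]1>>Fc1ccccc1[C-:3](c1ccccc1F)[S+:1]=[CH2:6].[N:9]#[N:7]`. As drawn, from left to right, this step is a loss of dinitrogen from a 2,5-dihydro-1,3,4-thiadiazole to a reactive thiocarbonyl ylide, which goes on to a thiirane in the Barton-Kellogg olefination.

The starting material `Fc1ccccc1C1(c2ccccc2F)N=NCS1` is a ring of five atoms: one sulfur, two nitrogens and two carbons. With labels it reads `Fc1ccccc1[C:3]1(c2ccccc2F)[N:9]=[N:7][CH2:6][S:1]1`. S1 is bonded to both ring carbons, C3 and C6. C3 also holds N9, C6 holds N7, and the two nitrogens are joined to each other by a double bond. C6 is a methylene carbon with two hydrogens. C3 carries no hydrogen; its other two bonds go to two aromatic rings of the same kind, each a phenyl ring with fluorine on the carbon next to the point of attachment.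

Now the changes, one at a time. C6-N7 breaks. N9-C3 breaks. That takes the two nitrogens out of the ring as one unit. N7-N9 rises to a triple bond, and this gives `N#N`, a neutral molecule of two atoms with nothing else attached. The other product, `Fc1ccccc1[C-:3](c1ccccc1F)[S+:1]=[CH2:6]`, is an open chain running C6, S1, C3. C6-S1 rises to a double bond. The product side holds no bond between atoms that were apart in the starting material. C3 ends up with three bonds, one to S1 and one to each aromatic ring. S1 carries a formal positive charge and C3 a formal negative charge, and the molecule is neutral overall.

The comparison is of electronic energies in the gas phase; reaction energies are differences between the separate, relaxed molecules of the two sides; both levels are run on one set of geometries, from B3LYP-D3(BJ)/def2-SVP. From M06-2X/def2-TZVP to ωB97M-V/def2-TZVP this step's reaction energy goes from -5.8 kcal/mol to -1.7 kcal/mol: the reaction energy shifts by +4.1 kcal/mol. Among the 31 steps counted for this class, the same change of level shifts the reaction energy by +3.5 kcal/mol in the median, by +2.2 kcal/mol to +4.1 kcal/mol in eight of ten; this step, one of those counted, lies at the upper end of that span. With a further step of this class in hand, the reaction energy at ωB97M-V/def2-TZVP is estimated as the one at M06-2X/def2-TZVP plus 3.5 kcal/mol, allowing 1.3 kcal/mol (how far that span reaches from its median); such a margin covers the move from one level to the other and says nothing of the error left at the second. For this step the rule yields -5.8 kcal/mol plus 3.5 kcal/mol, that is -2.3 kcal/mol; the calculation at ωB97M-V/def2-TZVP has -1.7 kcal/mol, 0.6 kcal/mol away, inside the margin.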